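`C/[CH:9]=[CH:4]/[CH:5]=[CH2:1].FC(F)C[CH:3]=[O:6]`

The bonds we have to make are C9-C3 and C1-O6, and the reaction on the board is `C/[CH:9]=[CH:4]/[CH:5]=[CH2:1].FC(F)C[CH:3]=[O:6]>>C[C@H:9]1[CH:4]=[CH:5][CH2:1][O:6][C@H:3]1CC(F)F`. Both new bonds belong to one ring of six atoms in the drawn product. Nothing breaks outright as drawn. C3-O6 drops to a single bond, C9-C4 drops to a single bond, C5-C1 drops to a single bond, and C4-C5 rises to a double bond.

The diene `C=C/C=C/C` stays as it is in both reactions. What we change sits on the aldehyde partner: `[O:6]=[CH:3]CC(F)F` carries the difluoromethyl group, and `CN(C)C(=O)C[CH:3]=[O:6]` carries the dimethylcarbamoyl group. Either group hangs on the methylene carbon joined to C3. That methylene carbon gains no bond in this reaction, and the group stands beyond it, not on a reacting atom but on a neighbour of one.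

Does a change at that distance reach the barrier at all? In which direction, and by how much? We agree on our terms: the setting, unless another is named: electronic energy, ωB97M-V/def2-TZVP//B3LYP-D3(BJ)/def2-SVP, the gas phase, with a barrier measured from the separated molecules. In the calculation, going from the dimethylcarbamoyl member to the difluoromethyl member raises the barrier in electronic energy above the separated molecules at ωB97M-V/def2-TZVP//B3LYP-D3(BJ)/def2-SVP in the gas phase by 1.8 kcal/mol, from 23.5 kcal/mol to 25.3 kcal/mol.

Now we look inside each transition state, and for that we fix a second convention: the bond orders are of Wiberg's kind, in the IAO basis and the charges are IAO charges, at B3LYP-D3(BJ)/def2-SVP. In each member the reacting atoms form a ring of six atoms, endo. Of the reacting atoms, C3 is the one joined to the methylene carbon. The bond to ask about is therefore C9-C3: how far has it come in each member? Then C1-O6, whose oxygen is joined to C3: how far has that bond come? What charges sit on C9, C1, C3 and O6, and how evenly do the two forming bonds move? The two members are about the same in the mean share of their change in bond order that the two forming bonds have made, the charge on C9, the charge on C1, the charge on C3, the charge on O6 and the synchronicity, all at the transition state. As for the place of the saddle point on the path, the transition state is central in both members.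

Where does each path end? Comparing the two sides of the reaction, the reaction energy in electronic energy between the separate, relaxed molecules of the two sides at ωB97M-V/def2-TZVP//B3LYP-D3(BJ)/def2-SVP in the gas phase for the difluoromethyl member, -28.4 kcal/mol, is lower than that for the dimethylcarbamoyl member, -26.8 kcal/mol. We close on a second pair of barriers: the barrier in electronic energy above the separated molecules at B3LYP-D3(BJ)/def2-SVP in the gas phase for the difluoromethyl member, 19.0 kcal/mol, is higher than that for the dimethylcarbamoyl member, 16.1 kcal/mol.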